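The forecaster pictured `c1c(/C(=C/C=C/C(C)=C/[C:5](=O)[O-:6])C)cc2C(C)(C)COc2c1.[CH3:4][Cl:8]>>O=[C:5](/C=C(/C=C/C=C(/c1cc2c(cc1)OCC2(C)C)C)C)[O:6][CH3:4].[Cl-:8]` as an attack of O6 on C4 from the side opposite Cl8. The change drawn is a displacement of halide from an alkyl halide by a carboxylate. What can be read from the drawing alone? In the substrate the formal negative charge stands on O6, and in the chloromethane C4 carries Cl8. In the products O6 carries the methyl group as an ester, and chlorine stands apart as chloride. O6-C4 forms and C4-Cl8 breaks.

What would have to be known to estimate the height of this step? The forecaster judged the attacking oxygen to be a fairly weak anion with its charge shared between two oxygens. It reasoned, mistakenly, that the conjugated chain on C5 should spread the charge slightly further, when in fact resonance cannot carry the charge from the two oxygens into that chain. It thought the distant polyene and aryl ring would act only through this supposed mild effect. The forecaster reasoned that a bare carboxylate would be reactive, but it argued that charge had to move from a stabilised carboxylate to a bare chloride. The forecaster concluded that the barrier would stand clearly above those of alkoxide and hydroxide nucleophiles.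

And the two changing bonds? The forecaster pictured a loose but balanced transition state. It expected C4-Cl8 to be stretched from its length in the reactant and O6-C4 to remain well above its length in the ester, with a similar fractional extension in the two bonds.

What can be set against this reasoning? A neural network potential named OrbMol v2 gave the energies and geometries. Barriers start from the complex of the two partners, in gas-phase electronic energy, unless noted.

How high is the step? The computation finds a 15.4 kcal/mol barrier. The blind guess of 20.5 kcal/mol for the barrier turned out 5.1 kcal/mol too high. The path was followed from a single starting conformer.

What has to be known about the bonding at the saddle point? The charges and the Wiberg bond orders were computed with GFN2-xTB. The computed structure has an O6-C4 bond order of 0.38 at the saddle and a C4-Cl8 bond order of 0.50. The drawing keeps C5-O6 single on both sides. The calculation assigns it a C5-O6 bond order of 1.37.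

Where does the charge stand in this structure? The substrate has given up charge at the transition state, and the chloromethane has taken up charge at the saddle point.

What remains to be checked is the geometry, one bond at a time. The product carries an O6-C4 distance of 1.45 Å at the path's product end, and the computed saddle point shows O6-C4 measuring 2.00 Å at the saddle point. The forecast of 2.00 Å for O6-C4 was right to the printed digit.

What of the bond to chlorine? For C4-Cl8, the reactant shows a C4-Cl8 length of 1.81 Å at the path's reactant end, and the computed saddle point shows C4-Cl8 measuring 2.26 Å in the transition state. The forecast of 2.15 Å for C4-Cl8 came out 0.11 Å too short. The potential stands in for ωB97M-V with def2-TZVPD.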